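`C/C=[N+:7](/N)[C:9](=[CH2:6])[CH2-:5]`

The bonds to be broken and made are N7-C9 and C5-C9, in the reaction `C/C=[N+:7](/N)[C:9](=[CH2:6])[CH2-:5]>>[CH2:6]=[C:9]=[CH2:5].C/C=[N:7]/N`. The steps classed with this one are steps that start from one molecule, taken from a public data set and computed anew; they share one pattern of bonds with it: a carbon-nitrogen bond breaks and a carbon-carbon single bond becomes a double bond. Membership goes by the changing bonds and by which of them share an atom, not by what else the molecule bears; the largest member has 10 non-hydrogen atoms.

What is the starting molecule? It is one open-chain molecule, neutral overall and drawn with two formal charges. N7 carries the plus charge, C5 carries the minus charge, and C9 stands between them.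

What sits on N7? It has three neighbours: an amino group, C9, and an ethylidene carbon joined to it by a double bond. That carbon bears a methyl group and one hydrogen.

What sits on C9? It bears no hydrogen. Its neighbours are N7, the methylene end C6, joined by a double bond, and C5, a second methylene carbon, joined by a single bond.

What changes? N7-C9 breaks, and the one molecule comes apart into two. C5-C9 rises to a double bond.

What is new in the products? The carbons C5, C9 and C6 make up allene, `[CH2:6]=[C:9]=[CH2:5]`, in which C9 bears two double bonds and no other group, and C5 is a neutral methylene end. The nitrogen fragment is the hydrazone `C/C=[N:7]/N`, in which N7 bears no charge.

B3LYP-D3(BJ)/def2-SVP, gas phase, for energies, geometries and harmonic frequencies alike; in this class one molecule passes through the saddle point, and both barriers count from the minimum at the reactant end of the path. The zero-point energy is the vibrational energy left at absolute zero; the saddle point's share less the starting point's is added to the electronic barrier. The electronic barrier of this step, 3.4 kcal/mol, becomes 2.1 kcal/mol with zero-point energy: the correction amounts to -1.3 kcal/mol. Four in five of 74 counted steps of the class show a correction from -1.4 kcal/mol to -0.7 kcal/mol, median -1.1 kcal/mol; this step's correction lies inside that range. A margin of 0.4 kcal/mol around the electronic barrier less 1.1 kcal/mol took in at least four in five of these steps: keep it for a further step. On this step the rule predicts 2.3 kcal/mol, the calculation finds 2.1 kcal/mol, 0.2 kcal/mol away, inside the margin.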